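`O=C1CC[N+:7](=[CH2:1])[N-:6]1.c1cc([C:2]#[CH:4])ccn1>>O=C1CC[N:7]2[CH2:1][CH:4]=[C:2](c3ccncc3)[N:6]12`

`O=C1CC[N+:7](=[CH2:1])[N-:6]1.N#CC[C:2]#[CH:4]>>N#CC[C:2]1=[CH:4][CH2:1][N:7]2CCC(=O)[N:6]21`

Each of the two reactions drawn here, read from left to right, is a 1,3-dipolar cycloaddition of an azomethine imine to an alkyne.

The single change between the two structures is the group on C2, the internal carbon of the alkyne: the 4-pyridyl member bears a pyridine ring joined through the carbon opposite its ring nitrogen, and the cyanomethyl member bears a methylene carbon that carries a cyano group. This group stands directly on a reacting atom, for C2 receives one of the new bonds. C4, the other alkyne carbon, is the terminal one and bears a hydrogen. The azomethine imine is the same molecule in both members. It is a five-membered ring with two adjacent nitrogens, a carbonyl group and two methylene groups, and it has one further methylene carbon outside the ring. N7 carries the positive formal charge and a double bond to that outer carbon, C1; N6 carries the negative formal charge and is bonded to the carbonyl carbon. In both members C1-C4 forms and N6-C2 forms. C1-N7 drops to a single bond, and C4-C2, a triple bond in the alkyne, stands as a double bond in the product. No bond breaks outright, and both formal charges vanish. The new ring runs through N7, C1, C4, C2 and N6. Each product is a neutral bicycle: two five-membered rings share the nitrogen-nitrogen bond, one holding the carbonyl group and the other the carbon-carbon double bond.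

No structure is optimised anew for either level: the geometries are those of B3LYP-D3(BJ)/def2-SVP; gaps of 1.0 kcal/mol or less are left uncalled; a barrier means, for both members, the height above the separated molecules; electronic energy and the gas phase apply to every barrier here. The barriers at M06-2X/def2-TZVP are 9.9 kcal/mol for the 4-pyridyl member and 6.9 kcal/mol for the cyanomethyl member; the cyanomethyl member's is the lower by 3.0 kcal/mol. At ωB97M-V/def2-TZVP the calculation gives 8.8 kcal/mol for the 4-pyridyl member and 6.0 kcal/mol for the cyanomethyl member; the gap is 2.8 kcal/mol, and the lower barrier is the cyanomethyl member's. Going from M06-2X/def2-TZVP to ωB97M-V/def2-TZVP, the barrier of the 4-pyridyl member moves by -1.1 kcal/mol, that of the cyanomethyl member by -0.9 kcal/mol; with its sign, as the cyanomethyl member's barrier less the 4-pyridyl member's, the gap reads -3.0 kcal/mol and then -2.8 kcal/mol: a move of 0.2 kcal/mol. Across 79 counted pairs of 92 reactions in this class, the median size of a barrier's move is 0.9 kcal/mol, that of a gap's move 0.2 kcal/mol; 0.3 kcal/mol or less is the move of eight gaps in ten; the order that is called at M06-2X/def2-TZVP, in 59 pairs, stands at ωB97M-V/def2-TZVP in 59, is turned round in none and is too close to call in none; this pair is one of those counted. When a further pair of the class is taken up, the estimate of the gap at ωB97M-V/def2-TZVP is the gap at M06-2X/def2-TZVP, to within 0.3 kcal/mol in eight cases of ten; a barrier by itself moves by 0.9 kcal/mol in the median, at least twice as far as a gap (0.2 kcal/mol); these numbers are on the change of level alone, not on how true either level is. Worked on this pair: a move of 0.2 kcal/mol, within the allowance of 0.3 kcal/mol; the pair's order holds: the cyanomethyl member has the lower barrier at M06-2X/def2-TZVP and at ωB97M-V/def2-TZVP.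

How often such an estimate holds was counted on some computed cases of the class; for further cases it may hold less often.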